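In the alkene `O=C(OCc1ccccc1)[CH:7]=[CH2:2]`, the carbonyl carbon of a benzyl ester group sits directly on C7, which also bears one hydrogen, while C2, at the other end of the double bond, is a methylene end with two hydrogens and no substituent. The singly bonded oxygen of the ester carries a methylene linked to a phenyl ring. Nitrous oxide, `[N-:6]=[N+:3]=[O:4]`, is a chain of three atoms with no substituent at all: N6 at one terminus carries the formal negative charge, central N3 carries the formal positive charge, and O4 stands at the other terminus, drawn with a double bond to N3. The product drawn from these two is `O=C(OCc1ccccc1)[C@H:7]1[N:6]=[N:3][O:4][CH2:2]1`. The step drawn here, read from left to right, is a 1,3-dipolar cycloaddition of nitrous oxide to an alkene. Two bonds form: O4-C2 joins the oxygen terminus of nitrous oxide to the methylene end of the alkene, and N6-C7 joins the nitrogen terminus to the carbon bearing the ester group. C2-C7 drops to a single bond, and O4-N3 drops to a single bond. New in the product is a five-membered ring of C7, N6, N3, O4 and C2 with no formal charge on any atom: C2 bears O4 and two hydrogens, and C7 bears N6, C2, the ester group and one hydrogen, drawn as a stereocentre of one configuration. The geometries come from B3LYP-D3(BJ)/def2-SVP; the barriers, electronic energies in the gas phase, count from the separated molecules. Between M06-2X/def2-TZVP and ωB97M-V/def2-TZVP this step's barrier moves by -2.6 kcal/mol: from 30.3 kcal/mol to 27.7 kcal/mol. That move has a median of -3.1 kcal/mol in its class (79 steps computed alike) and runs from -3.5 kcal/mol to -2.7 kcal/mol in eight of ten: this step lies over the upper end of that span. For a next step of this class computed alike, add the class's median to its barrier at M06-2X/def2-TZVP and allow 0.4 kcal/mol either way for the barrier at ωB97M-V/def2-TZVP: it held in eight of ten or more of these steps. Left as it stands, this step's 30.3 kcal/mol at M06-2X/def2-TZVP lies 2.6 kcal/mol from its barrier at ωB97M-V/def2-TZVP; once the median is added the distance is 0.5 kcal/mol (the sum: 27.2 kcal/mol): outside the allowance. This step is itself among the 79 steps counted.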